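How high is the barrier for `C#[C:3][CH:4](C(N)[C:2](O)=[O:6])[OH:7]>>C#[C:3][C:2](O)(C(N)[CH:4]=[O:7])[OH:6]`, and what does its transition state look like?

The forecaster thought of this step as one concerted event: C3 would shift from C4 to C2 while H7 would pass from O7 to O6. The forecaster reasoned that with no catalyst both events would have to share one uncharged cyclic arrangement.

Let us read the drawing together. C4 carries the alkyne and the hydroxyl group with O7, C2 is the carboxylic acid carbon, and one carbon bearing the amino group stands between them. C2-C3 and O6-H7 form, while C4-C3 and O7-H7 break. C4-O7 rises to a double bond, and C2-O6 drops to a single bond, which leaves an aldehyde at C4 and two hydroxyl groups on C2.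

The forecaster expected the proton transfer to be comfortable. It reasoned that O7, C4, the amino-bearing carbon, C2, O6 and H7 would form a ring of six atoms. The carbon shift was expected to be the expensive part. The forecaster argued that a linear alkynyl carbon would be a poor bridge between C4 and C2. It thought that this shift would set the barrier. The forecaster expected the breaking at C4 and the forming at C2 to be balanced, and it expected the proton to be shared between O7 and O6. The transition state should therefore lie at the middle of the path. It expected a long partial C2-C3 bond and a moderately stretched O6-H7 bond.

Now we can turn to the calculation, and the energy comes first. The level is ωB97M-V/def2-TZVP//B3LYP-D3(BJ)/def2-SVP in the gas phase and the energies are given in electronic energy, unless something else is named; a barrier is counted from the minimum at the reactant end of the path. The step from `C#CC(O)C(N)C(=O)O` has a barrier in electronic energy above the minimum at the reactant end of the path at ωB97M-V/def2-TZVP//B3LYP-D3(BJ)/def2-SVP in the gas phase that comes to 66.5 kcal/mol. The blind forecast of 57.0 kcal/mol for the barrier in electronic energy above the minimum at the reactant end of the path at ωB97M-V/def2-TZVP//B3LYP-D3(BJ)/def2-SVP in the gas phase lies 9.5 kcal/mol under the calculated value. Between `C#CC(O)C(N)C(=O)O` and `C#CC(O)(O)C(N)C=O` the calculation gives a reaction energy of 18.0 kcal/mol in electronic energy between the minima at the two ends of the path at ωB97M-V/def2-TZVP//B3LYP-D3(BJ)/def2-SVP in the gas phase.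

Next comes the geometry, beginning with the new carbon bond. The path ends with C2-C3 at 1.49 Å at the product end of the path and passes through C2-C3 at 2.23 Å at the transition state. The forecast of 2.20 Å for C2-C3 is 0.03 Å shorter than the calculated value and counts as a hit. On the oxygen side the path ends with O6-H7 at 0.98 Å at the product end of the path, and the saddle point shows O6-H7 at 1.09 Å at the transition state. The forecast of 1.25 Å for O6-H7 is 0.16 Å longer than the calculated value. The two breaking bonds start from C4-C3 at 1.48 Å at the reactant end of the path and O7-H7 at 0.97 Å. The saddle point shows C4-C3 at 2.16 Å at the transition state and O7-H7 at 1.40 Å.

Charges and bond orders give us another view, and the charges are IAO charges and the bond orders are of Wiberg's kind, in the IAO basis, at B3LYP-D3(BJ)/def2-SVP. The moving carbon starts with a charge of -0.05 e on C3 at the reactant end of the path, and the saddle point has a charge of -0.34 e on C3 at the transition state. The carbon it departs from starts with a charge of 0.10 e on C4 at the reactant end of the path, and the saddle point has a charge of 0.25 e on C4 at the transition state.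

How far has each bond come? Of the two forming bonds, the bond order of O6-H7 at the transition state, 0.56, is larger than that of C2-C3, 0.28. C2-C3 has covered 28% of the way to its product bond order at the transition state, and O6-H7 has covered 69% of the way to its product bond order. C4-C3 has covered 67% of the way to its product bond order, and O7-H7 has covered 71% of the way to its product bond order. By this measure the breaking at C4 runs ahead of the forming at C2, whereas the forecaster expected the two to be balanced. The two carbon-oxygen bonds show a bond order of 1.57 for C4-O7 and a bond order of 1.33 for C2-O6. On average the four forming and breaking bonds stand at 59% of their change in bond order. The blind forecast that the transition state would be central holds: the saddle point is central.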